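At the reactant end of the path no bond has started to change, so for now there are just two intact molecules to read, and I read them slowly. The step as drawn: `CCC/[CH:8]=[S+:7]/[O-:5].C[C:3]#[C:6]Br>>CCC[C@@H:8]1[S:7][O:5][C:6](Br)=[C:3]1C`. The step drawn here, read from left to right, is a 1,3-dipolar cycloaddition of a sulfine (a thiocarbonyl oxide) to an alkyne.

Take the sulfine. C8 is a carbon with one hydrogen and a propyl chain, so the chain's methylene group stands right next to a reacting carbon. C8 is double-bonded to S7, and S7 carries O5. Formal charges as drawn: plus on S7, minus on O5. So C8, S7 and O5 are the dipole of the step, a chain of three atoms with C8 and O5 as its two ends.

Now the alkyne. It has no hydrogen on the triple bond: C3 carries a methyl group, C6 carries a bromine atom, and C3-C6 is the triple bond between them. The two ends differ, and the drawn product says which goes where: C3, the methyl-bearing carbon, ends up on C8, and C6, the bromine-bearing carbon, ends up on O5.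

Bookkeeping, then. Two bonds form in this step: C8-C3 and O5-C6. Nothing is drawn as breaking outright. C8-S7 drops to a single bond, and C3-C6 goes from triple in the alkyne to double in the product. S7-O5 is a single line on both sides of the drawing, so the drawing alone says nothing on it. The formal charges on S7 and O5 are gone in the product.

The product is a five-membered ring running C8, S7, O5, C6, C3 and back to C8. C8 keeps its hydrogen and propyl chain and is now a stereocentre, drawn with one defined configuration. S7 is bonded to C8 and O5 and to nothing else. C6 keeps the bromine and now also holds O5; C3 keeps the methyl group and now also holds C8. The ring's one carbon-carbon double bond lies between C3 and C6, so both alkyne carbons stay in it with their groups still on them.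

At the saddle point the reacting atoms form a ring of five atoms, C8, C3, C6, O5 and S7 in that order around it.

Counted from the complex of the two partners, the energies are electronic, at B3LYP-D3(BJ)/def2-SVP in the gas phase; how far a bond has come is measured by the share made of its change in Wiberg bond order from end to end of the path. 18.3 kcal/mol is the barrier, -62.0 kcal/mol the reaction energy. At the saddle point C8-C3 measures 2.31 Å (bond order 0.31) and O5-C6 measures 2.13 Å (bond order 0.29). At the saddle point the two forming bonds have come 29% of their way on the mean; its class, 405 steps computed alike, has a median of 30%, with eight of ten from 28% to 31%: this step lies at the lower edge of that span, within a point of its end. These steps split at their median reaction energy, -57.5 kcal/mol: the more downhill half has its saddle points at a median of 29%, the other half at 30%: within a point of each other: in this class the two halves do not part; this step is of the more downhill half. Three classes computed alike, in the order of their median reaction energies, each with that median and with the median of how far the bonds have come at its saddle points: this step's own class, 405 steps: -57.5 kcal/mol, 30%; 66 steps of the kind a transfer of two hydrogens from formic acid to a carbonyl group, drawn as one step: -17.7 kcal/mol, 42%; 90 steps of the kind a retro-Diels-Alder loss of an alkyne from a 7-oxanorbornadiene to a furan: +11.2 kcal/mol, 60%. A next step of this step's class has 2 points to allow for around the class's median: eight of ten or more of its steps keep within that. The def2-SVP basis is too small for the bonds of oxidised sulfur. With the geometries unchanged, a better level, ωB97M-V/def2-TZVP, gives this step a barrier of 26.0 kcal/mol and a reaction energy of -52.5 kcal/mol. At ωB97M-V/def2-TZVP the median reaction energy for this step's class would be about -50 kcal/mol in place of -57.5 kcal/mol.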